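The 2-pyridyl member: `c1ccc([C@H:9]([F:4])[CH2:8][SiH3:1])nc1>>[F:4][SiH3:1].c1ccc([CH:9]=[CH2:8])nc1`

The 4-(trifluoromethyl)phenyl member: `FC(F)(F)c1ccc([C@H:9]([F:4])[CH2:8][SiH3:1])cc1>>[F:4][SiH3:1].FC(F)(F)c1ccc([CH:9]=[CH2:8])cc1`

The two reactions shown share their class: either one, taken from left to right as drawn, is a four-centre beta-elimination of a 2-substituted ethylsilane.

The 2-pyridyl member and the 4-(trifluoromethyl)phenyl member share one working part: the silicon Si1 is bonded to the methylene carbon C8, C8 is bonded to C9, and C9 carries the fluorine F4, one hydrogen and a ring. The left-hand side of each reaction holds that single molecule. The right-hand side of each holds two molecules: a silane with fluorine on its silicon, the same in both members, and an alkene that carries the ring. The new bond on the right-hand side is Si1-F4. Si1-C8 and C9-F4 are lost, and C8-C9 rises to a double bond. The one group changed is the ring on C9: a 2-pyridyl group in one member, a 4-(trifluoromethyl)phenyl group in the other. On both sides it sits directly on C9, an atom whose bonds change. On the left C9 also holds F4; on the right C9 is an alkene carbon. In the 2-pyridyl group the ring nitrogen stands next to the ring carbon bonded to C9. In the other group the trifluoromethyl group stands across the ring from that carbon.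

Reactants and products keep the structures optimised at B3LYP-D3(BJ)/def2-SVP, at whichever level their energy is computed; two reaction energies within 1.0 kcal/mol of each other are too close to call; otherwise the more negative one is named as the lower; one definition serves both members: right-hand side less left-hand side, taken between the separate, relaxed molecules of the two sides; what is compared throughout is the electronic reaction energy in the gas phase.

At B3LYP-D3(BJ)/def2-SVP, -7.3 kcal/mol is computed as the reaction energy of the 2-pyridyl member, -9.8 kcal/mol as that of the 4-(trifluoromethyl)phenyl member; the two differ by 2.5 kcal/mol, with the 4-(trifluoromethyl)phenyl member the lower.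

At B3LYP-D3(BJ)/def2-TZVP the 2-pyridyl member shows a reaction energy of -17.0 kcal/mol, the 4-(trifluoromethyl)phenyl member one of -19.2 kcal/mol; the 4-(trifluoromethyl)phenyl member's reaction energy is the lower of the two, by 2.2 kcal/mol.

Subtracting the 2-pyridyl member's reaction energy from the 4-(trifluoromethyl)phenyl member's gives the energy of a formal exchange: the 4-(trifluoromethyl)phenyl member's reaction forwards, the 2-pyridyl member's backwards.

The shifts from B3LYP-D3(BJ)/def2-SVP to B3LYP-D3(BJ)/def2-TZVP are -9.7 kcal/mol (the 2-pyridyl member) and -9.4 kcal/mol (the 4-(trifluoromethyl)phenyl member); that takes the difference from -2.5 kcal/mol to -2.2 kcal/mol: a change of 0.3 kcal/mol.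

The count for this class covers 173 pairs built from 130 reactions: a pair's difference changes by a median of 0.7 kcal/mol, against 5.2 kcal/mol for a reaction energy alone, both as sizes; in eight pairs out of ten the change is 1.3 kcal/mol or less; a lower member is named at B3LYP-D3(BJ)/def2-SVP in 133 pairs; at B3LYP-D3(BJ)/def2-TZVP that member stays lower in 119, gives way in 2, and the call is too close in 12; this pair was itself counted.

If a further pair from the class is to be judged, take the difference at B3LYP-D3(BJ)/def2-TZVP to be its value at B3LYP-D3(BJ)/def2-SVP: within 1.3 kcal/mol of that value eight times out of ten; the ranking is kept in 119 of 133 ranked pairs; single reaction energies are shifted at least twice as much, 5.2 kcal/mol against 0.7 kcal/mol in the median; the counts compare one setting with the other and give no verdict on either level.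

This pair's own difference changes by 0.3 kcal/mol between the two settings, within the rule's 1.3 kcal/mol; and the 4-(trifluoromethyl)phenyl member keeps the lower reaction energy from B3LYP-D3(BJ)/def2-SVP to B3LYP-D3(BJ)/def2-TZVP.

How often such an estimate holds was counted on some computed cases of the class; for further cases it may hold less often.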